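In `C[C@@H:4]1[CH:6]=[C:7](c2cccc(F)c2)[CH2:8][C:5]1=[O:9]>>C/[CH:4]=[CH:6]\[C:7](c1cccc(F)c1)=[CH2:8].[C-:5]#[O+:9]`, the carbonyl carbon C5 has C4 on one side, bearing a methyl group and a hydrogen, and C8 on the other, a ring methylene. As drawn, from left to right, this step is a cheletropic loss of carbon monoxide from a cyclic ketone to a diene. The starting ketone is a five-membered all-carbon ring with one ring double bond and one stereocentre. C4 is that stereocentre, and O9 is the carbonyl oxygen on C5. The ring closes through C6 and C7, which share the double bond: C6 has a hydrogen, and C7 has a phenyl ring with fluorine meta to the point of attachment. The product side holds two molecules, an open-chain diene and carbon monoxide. The two bonds that break are C4-C5 and C8-C5, the two ring bonds at the carbonyl carbon. No bond forms between atoms that were apart. C4-C6 rises to a double bond, C7-C8 rises to a double bond, and C6-C7 drops to a single bond. The C4-C6 double bond is drawn cis, with the methyl group and C7 on the same side, and C8 ends as a terminal methylene. C5 and O9 leave as a separate molecule, drawn with a triple bond, a formal minus charge on C5 and a formal plus charge on O9. The geometries come from B3LYP-D3(BJ)/def2-SVP and stay the same at both levels; all energies are electronic energies in the gas phase; reaction energies are differences between the separate, relaxed molecules of the two sides. For this step the calculation gives a reaction energy of 30.4 kcal/mol at B3LYP/def2-SVP and of 32.5 kcal/mol at B3LYP-D3(BJ)/def2-SVP: the reaction energy shifts by +2.1 kcal/mol. For this class (454 counted steps), the median shift is +3.7 kcal/mol, with eight of ten between +2.7 kcal/mol and +4.2 kcal/mol; among those counted, this step lies under that span. Given a further step of the class, the reaction energy at B3LYP-D3(BJ)/def2-SVP is estimated as the one at B3LYP/def2-SVP plus 3.7 kcal/mol, with a margin of 1.0 kcal/mol, as far as that span reaches from the median; what the margin covers is the shift's spread among the counted steps, not the error of either level. For this step the rule yields 30.4 kcal/mol plus 3.7 kcal/mol, that is 34.1 kcal/mol; the calculation at B3LYP-D3(BJ)/def2-SVP has 32.5 kcal/mol; the difference, 1.6 kcal/mol, is outside the margin. With the geometries unchanged, a better level, ωB97M-V/def2-TZVP, gives this step a reaction energy of +27.2 kcal/mol.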